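`CC[C@@:3]1(C(F)F)[CH2:7][C:2](=O)[O:6]1`

Reading the drawing, for later me: an ethyl group and a difluoromethyl group sit on C3, the methylene carbon C7 stands next to it, and C2 carries a carbonyl oxygen: `CC[C@@:3]1(C(F)F)[CH2:7][C:2](=O)[O:6]1>>CC[C:3](C(F)F)=[O:6].O=[C:2]=[CH2:7]`. The step drawn here, read from left to right, is a [2+2] cycloreversion of a beta-lactone to a ketene and a carbonyl compound. The left side is one molecule, `CC[C@@:3]1(C(F)F)[CH2:7][C:2](=O)[O:6]1`, with a four-membered ring of three carbons and one oxygen. Inside that ring, C3 is bonded to C7 and O6, and C2 is bonded to the same two atoms, with O6 and the carbonyl group on C2 forming a cyclic ester. C3 is a stereocentre, with its configuration defined as drawn. The right side is two separate molecules. One is the ketone `CC[C:3](=[O:6])C(F)F`, where O6 is the carbonyl oxygen on C3, between the ethyl and difluoromethyl groups. The other is ketene, `[CH2:7]=[C:2]=O`, with C7 as its methylene end and C2 bonded to C7 and its oxygen. C7-C3 breaks, and O6-C2 breaks. No pair of atoms is newly joined on the right. C7-C2 rises to a double bond, and C3-O6 rises to a double bond. C3 has three neighbours on the right, so its stereocentre is gone. Each reaction energy is taken between the separate, relaxed molecules of the two sides; only the level of the energy changes: the geometries are those of B3LYP-D3(BJ)/def2-SVP; electronic energies in the gas phase are used throughout. This step's reaction energy is 26.9 kcal/mol at B3LYP/def2-SVP and 32.1 kcal/mol at B3LYP-D3(BJ)/def2-SVP, a shift of +5.2 kcal/mol. Over 167 counted steps of this class, the same change of level shifts the reaction energy by +5.4 kcal/mol in the median, by +3.8 kcal/mol to +6.6 kcal/mol in eight of ten; this step, one of those counted, lies inside that span. As to a further step of the class, add 5.4 kcal/mol to its reaction energy at B3LYP/def2-SVP to estimate the one at B3LYP-D3(BJ)/def2-SVP, usually to within 1.6 kcal/mol, as far as that span reaches from the median; such a margin covers the move from one level to the other and says nothing of the error left at the second. Applied to this step, the rule turns 26.9 kcal/mol into 32.3 kcal/mol (plus 5.4 kcal/mol), against 32.1 kcal/mol at B3LYP-D3(BJ)/def2-SVP, 0.2 kcal/mol away, inside the margin.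

How often such an estimate holds was counted on some computed cases of the class; for further cases it may hold less often.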